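Note to self, reading the groups off the drawing. In the reactant `C[Si:1](C)(C)[C@@H:3]1[CH:4]=[CH:7][C:8](C2CC2)=[CH:9]1` the five-membered carbon ring has one saturated carbon, C3, and it bears a hydrogen and a trimethylsilyl group, attached through Si1. C3 has two ring neighbours, C4 and C9, each a carbon with one hydrogen and a double bond: C4 to C7, C9 to C8. C8 carries the cyclopropyl group and no hydrogen, and C7 has one hydrogen. Going round the ring, C8 is two bonds from C3 by way of C9 and three bonds from C3 by way of C4 and C7. C3 is a stereocentre, drawn with a defined configuration.

The step as drawn: `C[Si:1](C)(C)[C@@H:3]1[CH:4]=[CH:7][C:8](C2CC2)=[CH:9]1>>C[Si:1](C)(C)[C@H:4]1[CH:3]=[CH:9][C:8](C2CC2)=[CH:7]1`.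

The step drawn here, read from left to right, is a [1,5]-sigmatropic shift of a silyl group around a cyclopentadiene ring.

Silicon changes carbon: the Si1-C3 bond breaks and the Si1-C4 bond forms. That is the one bond made and the one bond broken, and both sit at Si1. C3 and C4 are directly bonded, and that single bond stands in both drawings. The other four changes are all in the ring. C4-C7 drops to a single bond, and C8-C9 drops to a single bond. C3-C9 rises to a double bond, and C7-C8 rises to a double bond. No bond to the three methyl groups on Si1 or to the cyclopropyl group on C8 changes, and the ring stays five-membered.

New in the product: C4 is the saturated ring carbon and the stereocentre, bearing its hydrogen and the silyl group, while C3 now bears only its hydrogen and belongs to the double bond to C9. C8 keeps the cyclopropyl group, now on the double bond to C7.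

Geometries from B3LYP-D3(BJ)/def2-SVP; on them electronic energies in the gas phase, barriers from the reactant at its lowest located minimum.

From B3LYP/def2-SVP to B3LYP-D3(BJ)/def2-SVP this step's barrier goes from 16.0 kcal/mol to 15.2 kcal/mol: by -0.8 kcal/mol.

Over 212 steps of the class, computed alike, that change has a median of -0.4 kcal/mol; its middle eight tenths run from -1.1 kcal/mol to +0.4 kcal/mol: this step lies inside that span.

The class's median move, -0.4 kcal/mol, is small: what counts on a next step of this class computed alike is the allowance: the barrier at B3LYP/def2-SVP with the median added came within 0.8 kcal/mol of the barrier at B3LYP-D3(BJ)/def2-SVP in eight of ten or more of these steps.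

Held against this step: the sum, 15.6 kcal/mol, lies 0.4 kcal/mol from the barrier at B3LYP-D3(BJ)/def2-SVP, 15.2 kcal/mol: inside the allowance.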